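`C/[N:7]=[C:3](\C(F)(F)F)[O:9][c:8]1ccc(Cl)cc1`

A methyl group on N7, a trifluoromethyl group on C3 and a chlorinated benzene ring joined to O9 through C8: those are the neighbours of the reacting atoms in `C/[N:7]=[C:3](\C(F)(F)F)[O:9][c:8]1ccc(Cl)cc1>>C[N:7]([C:3](C(F)(F)F)=[O:9])[c:8]1ccc(Cl)cc1`. As drawn, from left to right, this step is a Chapman rearrangement.

Left side first. This is one neutral molecule, an aryl imidate. C3 carries a double bond to N7 and a single bond to O9, and O9 has C8 as its second partner. The chain of reacting atoms runs C8, O9, C3, N7, with O9 and N7 both attached to C3. The ring is six-membered and carries one chlorine. That chlorine stands para to C8, and C8 has no hydrogen.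

Right side: again one neutral molecule, with the same atoms as on the left, and this time an amide. N7 has three single bonds, to the methyl carbon, to C3 and to C8. O9 is a carbonyl oxygen, bonded to C3 alone, and C3 is the carbonyl carbon.

Now the bond changes, read from the two drawings. C8-N7 is a new bond on the product side. C8-O9 breaks, and C8 passes from O9 to N7. O9-C3 rises to a double bond. C3-N7 drops to a single bond. Neither side carries a formal charge on any atom, and no ring opens or closes in the drawing.

Electronic energies in the gas phase are used throughout; only the level of the energy changes: the geometries are those of B3LYP-D3(BJ)/def2-SVP; a reaction energy is the difference between the reactant and the product, each at its lowest located minimum. This step's reaction energy is -19.2 kcal/mol at B3LYP/def2-SVP and -21.5 kcal/mol at B3LYP-D3(BJ)/def2-SVP; the shift is -2.3 kcal/mol. For this class (151 counted steps), shifts run from -3.4 kcal/mol to -1.7 kcal/mol in eight cases of ten, with a median of -2.4 kcal/mol; this step is among those counted and lies inside that span. For a further step in this class, the reaction energy at B3LYP-D3(BJ)/def2-SVP is estimated as the one at B3LYP/def2-SVP less 2.4 kcal/mol, give or take 1.0 kcal/mol, as far as that span reaches from the median; what the margin covers is the shift's spread among the counted steps, not the error of either level. For this step the rule yields -19.2 kcal/mol less 2.4 kcal/mol, that is -21.6 kcal/mol, where B3LYP-D3(BJ)/def2-SVP gives -21.5 kcal/mol, a gap of 0.1 kcal/mol, inside the margin.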